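On seeing `C[O:3][C@@H:4](C)[N:1](C)[NH2:6]` and `C[O:3][N:1](C)[C@@H:4](C)[NH2:6]` side by side, the forecaster thought of an exchange of two groups across one bond that stays in place. The drawn structures show what has to happen. The methoxy oxygen O3 sits on carbon C4 in the reactant and on nitrogen N1 in the product. The amino nitrogen N6 goes the opposite way, from N1 to C4. Two bonds form and two bonds break, and the link between C4 and N1 is kept on both sides of the arrow.

The forecaster reasoned that both migrating atoms would have to bridge the same bond at once. It reasoned that orbital overlap in such a four-centre array should be poor, and that the step should therefore be expensive. The forecaster argued that the lone pairs on the two migrating atoms could start bonding to their new partners while the old bonds were still present, and that this should reduce the cost. It thought that the weak bonds between heteroatoms should reduce it further. The forecaster judged the bonds made and the bonds given up to be of roughly equal worth, so that the saddle point should be central. To the forecaster a central saddle point would carry a stretched but unsevered link between the two nitrogens, and the new link from nitrogen to oxygen was expected at about that same distance.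

The geometry comes before the energy. In the optimised saddle point the reacting atoms form a ring of four atoms. The bond between the two nitrogens starts as N1-N6 measuring 1.41 Å at the reactant end of the path, and the saddle point has N1-N6 measuring 1.66 Å at the transition state. For this distance, the forecast of 1.92 Å for N1-N6 is 0.26 Å longer than the calculated value. The new bond to oxygen appears as N1-O3 measuring 2.28 Å, on its way to N1-O3 measuring 1.43 Å at the product end of the path. The blind forecast of 1.95 Å for N1-O3 at the transition state is 0.33 Å shorter than the calculated value. The remaining pair of bonds involves carbon: the structure shows C4-O3 measuring 2.19 Å and C4-N6 measuring 1.62 Å.

How far has each bond come in electronic terms? Throughout, charges are IAO charges and bond orders are Wiberg bond orders in the IAO basis, at B3LYP-D3(BJ)/def2-SVP. By that count C4-O3 has covered 86% of the way to its product bond order at the transition state, and C4-N6 has covered 68% of the way to its product bond order. On the nitrogen side, N1-N6 has covered 32% of the way to its product bond order, while N1-O3 has covered 12% of the way to its product bond order. The oxygen carries -0.39 e on O3 at the reactant end of the path and -0.71 e on O3 at the transition state. Over the whole set, on average the four forming and breaking bonds stand at 49% of their change in bond order. As to where the saddle point lies on the path, the blind forecast that the transition state would be central holds: the saddle point is central.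

The height of the step remains. By convention, energies are given in electronic energy at ωB97M-V/def2-TZVP//B3LYP-D3(BJ)/def2-SVP in the gas phase, unless something else is named, and a barrier is counted from the minimum at the reactant end of the path. The two ends of the path are separated by a reaction energy in electronic energy between the minima at the two ends of the path at ωB97M-V/def2-TZVP//B3LYP-D3(BJ)/def2-SVP in the gas phase that comes to 11.2 kcal/mol. At this level the step is more uphill than the forecaster's guess of bonds of roughly equal worth would suggest. The calculation finds a barrier of 91.1 kcal/mol in electronic energy above the minimum at the reactant end of the path at ωB97M-V/def2-TZVP//B3LYP-D3(BJ)/def2-SVP in the gas phase. Against this value, the blind forecast of 45.0 kcal/mol for the barrier in electronic energy above the minimum at the reactant end of the path at ωB97M-V/def2-TZVP//B3LYP-D3(BJ)/def2-SVP in the gas phase lies 46.1 kcal/mol under the calculated value.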